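`COC(=O)[N:2]=[N+:5]=[N-:4].COC[CH:3]=[CH2:7]`

Start with the ring of five reacting atoms, N2, N5, N4, C7 and C3, and read it off the reaction: `COC(=O)[N:2]=[N+:5]=[N-:4].COC[CH:3]=[CH2:7]>>COC[C@@H:3]1[N:2](C(=O)OC)[N:5]=[N:4][CH2:7]1`. The step drawn here, read from left to right, is a 1,3-dipolar cycloaddition of an azide to an alkene.

What do you see on the left? The azide is a chain of three nitrogens: N2 carries the methoxycarbonyl group, N5 bears the formal positive charge and N4 the formal negative one. The alkene has two carbons: C3, which carries the methoxymethyl group, and C7, a methylene end. Which bonds must change? Two bonds form, N2-C3 and N4-C7, and they close the ring. N2-N5 drops to a single bond, and C3-C7 drops to a single bond. On the right the formal charges are gone.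

So what does it cost to reach the saddle point on the way? From which starting point do you count? And does the number change when the energy comes from another level?

For the numbers that come next, unless something else is named, an energy here is an electronic energy at ωB97M-V/def2-TZVP on geometries from B3LYP-D3(BJ)/def2-SVP in the gas phase, and a barrier is counted from the separated molecules. Counted that way, the saddle point has a barrier of 18.1 kcal/mol in electronic energy above the separated molecules at ωB97M-V/def2-TZVP//B3LYP-D3(BJ)/def2-SVP in the gas phase.

Where else can you count from? The two partners also form a complex, a minimum at the reactant end of the path. From that complex, the same saddle point has a barrier of 23.9 kcal/mol in electronic energy above the complex of the two partners at ωB97M-V/def2-TZVP//B3LYP-D3(BJ)/def2-SVP in the gas phase. How far apart do the two zeros lie? Counted from the complex of the two partners the barrier in electronic energy at B3LYP-D3(BJ)/def2-SVP in the gas phase is 9.1 kcal/mol higher than counted from the separated molecules. One caution: in a basis of this size each partner borrows the other's basis functions once the two are close, which lowers the complex and the transition state by a few kcal/mol against the separated molecules (basis-set superposition).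

Now keep the structures and change the way the energy is calculated. What happens to the barrier from the separated molecules? One set of structures, the saddle point and the minima on both sides as optimised at B3LYP-D3(BJ)/def2-SVP, gives a barrier in electronic energy above the separated molecules in the gas phase of 10.6 kcal/mol at B3LYP-D3(BJ)/def2-SVP, 16.8 kcal/mol at B3LYP/6-31G(d), 8.8 kcal/mol at B3LYP-D3(BJ)/6-31G(d), 15.3 kcal/mol at PBE0-D3(BJ)/def2-TZVP and 18.1 kcal/mol at ωB97M-V/def2-TZVP.

Measure those values against the level of the geometries, one at a time. Step by step, from B3LYP-D3(BJ)/def2-SVP to B3LYP/6-31G(d)//B3LYP-D3(BJ)/def2-SVP the barrier, counted from the separated molecules, rises by 6.2 kcal/mol; both barriers are in electronic energy in the gas phase. Next, from B3LYP-D3(BJ)/def2-SVP to B3LYP-D3(BJ)/6-31G(d)//B3LYP-D3(BJ)/def2-SVP the barrier, counted from the separated molecules, falls by 1.8 kcal/mol; both barriers are in electronic energy in the gas phase. And from B3LYP-D3(BJ)/def2-SVP to PBE0-D3(BJ)/def2-TZVP//B3LYP-D3(BJ)/def2-SVP the barrier, counted from the separated molecules, rises by 4.7 kcal/mol; both barriers are in electronic energy in the gas phase.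

Where does the step lead? The calculation finds a reaction energy in electronic energy between the minima at the two ends of the path at ωB97M-V/def2-TZVP//B3LYP-D3(BJ)/def2-SVP in the gas phase that comes to -28.2 kcal/mol. The step shows a reaction energy in electronic energy between the minima at the two ends of the path at B3LYP-D3(BJ)/def2-SVP in the gas phase that comes to -23.4 kcal/mol.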